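Notes to self on the shift of an imidoyl carbon from carbon to oxygen. Starting structure: `[H]/N=[C:5](\C)[C@H:4](O)[CH:2]=[O:6]`. C5 is the imine carbon; it carries a methyl group, a double bond to a nitrogen that bears one hydrogen, and a single bond to C4. C4 is the carbinol carbon, with a hydroxyl group on it, and it sits next to the aldehyde carbon C2, which is doubly bonded to O6. The product is `[H]/N=[C:5](\C)[O:6]/[CH:2]=[CH:4]/O`. Reading one drawing against the other: C4-C5 breaks, C5-O6 forms, C4-C2 rises to a double bond, and C2-O6 drops to a single bond. C5, C4, C2 and O6 make up the ring of four atoms at the transition state.

What would one expect from the drawings alone? The forecaster reasoned that a migration through four centres should be costly. It reasoned that the imine nitrogen could feed its lone pair into C5 as the old bond stretches. The forecaster pictured the fragment left at C4 as enolate-like, with the hydroxyl group expected to help as well. With both ends stabilised, the forecaster expected C4-C5 to lengthen first and O6 to capture C5 only afterwards. The forecaster pictured this as detachment and then recombination, so the path should run in two stages over a single saddle. The transition state was expected to be central, since the forecaster thought the swing of C5 would be at its midpoint there. For the barrier the forecaster expected a high value that the two stabilised ends would keep within reach.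

Conventions, so that I can read these notes again: the bond orders are of Wiberg's kind, in the IAO basis and the charges are IAO charges. For the energies, the level is B3LYP-D3(BJ)/def2-SVP in the gas phase and the energies are given in electronic energy, unless something else is named; a barrier is counted from the minimum at the reactant end of the path.

Now along the path, watching the two bonds at C5. Near the reactant end of the stretch, look at how C5 stands between C4 and O6: 1% into the stretch of the path in which the bonds change, the electronic energy at B3LYP-D3(BJ)/def2-SVP in the gas phase stands at 25.4 kcal/mol above the minimum at the reactant end of the path; C5-O6 is 2.65 Å long (bond order 0.03), C4-C5 is 1.66 Å long (0.85).

Next question: where is the top? The transition state comes at 65% of the stretch of the path in which the bonds change. At that top the two distances to C5 are the thing to check: 65% into the stretch of the path in which the bonds change, the electronic energy at B3LYP-D3(BJ)/def2-SVP in the gas phase stands at 77.7 kcal/mol above the minimum at the reactant end of the path; C5-O6 is 1.88 Å long (bond order 0.31), C4-C5 is 2.45 Å long (0.10). For the height, the path's own level has a 77.7 kcal/mol barrier in electronic energy above the minimum at the reactant end of the path at B3LYP-D3(BJ)/def2-SVP in the gas phase. A single-point check on the same geometries yields an 80.7 kcal/mol barrier in electronic energy above the minimum at the reactant end of the path at ωB97M-V/def2-TZVP//B3LYP-D3(BJ)/def2-SVP in the gas phase. On the height: the blind forecast of 42.0 kcal/mol for the barrier in electronic energy above the minimum at the reactant end of the path at B3LYP-D3(BJ)/def2-SVP in the gas phase lies 35.7 kcal/mol under the calculated value.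

How do the two bonds share out the path? C4-C5 is half changed at 26% of the stretch of the path in which the bonds change, and C5-O6 is half changed at 73% of that stretch. The sequence: the blind forecast that C4-C5 would change before C5-O6 along the path holds: along the path C5-O6 lags behind C4-C5. As for the position of the saddle, the forecast that the transition state would be central holds: judged by how far the bond changes have come, the transition state is central. The forecast that the path would run in two stages does not hold: the path runs in one stage.

Finally the product end, where C5 is to be looked for on O6: 99% into the stretch of the path in which the bonds change, the electronic energy at B3LYP-D3(BJ)/def2-SVP in the gas phase stands at 36.3 kcal/mol above the minimum at the reactant end of the path; C5-O6 is 1.40 Å long (bond order 0.93), C4-C5 is 2.72 Å long (0.01).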